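`[H]/N=C\[C:4](=[CH:3]\N)[CH3:8].O[CH:1]=[CH2:9]`

Two bonds have to form: C3-C1 and C9-H8. One has to break: C8-H8. I write the whole change down: `[H]/N=C\[C:4](=[CH:3]\N)[CH3:8].O[CH:1]=[CH2:9]>>[H]/N=C\[C:4]([CH:3](N)[CH:1](O)[CH3:9])=[CH2:8]`. Now I read the partners. In `[H]/N=C\[C:4]([CH3:8])=[CH:3]\N`, C4 carries the methyl carbon C8 and an imine carbon, and it is double-bonded to C3, which bears the amino group. In `[CH2:9]=[CH:1]O`, C1 bears the hydroxyl group and C9 is the methylene end. H8 has to travel from C8 to C9. C4-C8 rises to a double bond. C3-C4 drops to a single bond. C1-C9 drops to a single bond. I commit to that bookkeeping. At the saddle point the reacting atoms form a ring of six atoms: C1, C3, C4, C8, H8 and C9.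

The saddle point and the minima on both sides were optimised at B3LYP-D3(BJ)/def2-SVP. Every other level here is a single point on those geometries. Two questions are open. How high is this saddle point? How far does the number shift from one level to the next? I fix the convention now. Barriers are counted from the separated molecules; unless something else is named they are given in electronic energy, in the gas phase, at B3LYP-D3(BJ)/def2-SVP. I start with the geometry's own level, where the calculation finds a barrier in electronic energy above the separated molecules at B3LYP-D3(BJ)/def2-SVP in the gas phase that comes to 36.0 kcal/mol.

Now the single points. I take the one with the same basis set next, and it yields a barrier in electronic energy above the separated molecules at B3LYP/def2-SVP//B3LYP-D3(BJ)/def2-SVP in the gas phase that comes to 43.8 kcal/mol. I write the shift down straight away. In electronic energy in the gas phase, the change from B3LYP-D3(BJ)/def2-SVP to B3LYP/def2-SVP//B3LYP-D3(BJ)/def2-SVP raises the barrier, counted from the separated molecules, by 7.8 kcal/mol. One level remains, with its own name and its own basis set. On those same geometries, the calculation arrives at a barrier in electronic energy above the separated molecules at M06-2X/def2-TZVP//B3LYP-D3(BJ)/def2-SVP in the gas phase that comes to 44.1 kcal/mol. I note this shift as well. In electronic energy in the gas phase, the change from B3LYP-D3(BJ)/def2-SVP to M06-2X/def2-TZVP//B3LYP-D3(BJ)/def2-SVP raises the barrier, counted from the separated molecules, by 8.1 kcal/mol.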